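`CC(C)(C)C[NH2:7].C[CH2:6][CH:3]=O`

Take the structures as drawn, and start with the nitrogen. N7 carries two hydrogens, one of them H7, and a methylene group that bears a tert-butyl group. The two hydrogens are alike as drawn, and H7 is the name for the one that moves. What sits on C3 in the other partner? A doubly bonded oxygen, one hydrogen, and C6, a methylene group that bears a methyl group. Here is the reaction you are going to follow: `CC(C)(C)C[NH2:7].C[CH2:6][CH:3]=O>>CC(C)(C)C[NH:7][CH:3]=O.C[CH3:6]`

Now lay the two sides next to each other. You find that N7-C3 forms, H7-C6 forms, N7-H7 breaks and C6-C3 breaks. Every other bond stays as drawn. So the nitrogen gives up H7 and takes on C3, while C3 gives up C6, and C6 picks up H7. On the product side, the nitrogen keeps its methylene group and one hydrogen, C3 keeps its oxygen and its hydrogen, and C6 with its methyl group has become a separate molecule that carries the former H7. The four atoms N7, H7, C6 and C3 form a ring of four atoms at the transition state.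

Two conventions for what comes next. Unless something else is named, an energy here is an electronic energy at B3LYP-D3(BJ)/def2-SVP in the gas phase, and a barrier is counted from the complex of the two partners. Also, the bond orders are of Wiberg's kind, in the IAO basis.

Now walk along the path from the reactant end, and keep your eye on N7 and C3. In the calculation, 26% into the stretch of the path in which the bonds change, the electronic energy at B3LYP-D3(BJ)/def2-SVP in the gas phase stands at 20.2 kcal/mol above the complex of the two partners; H7-C6 is 2.41 Å long (bond order 0.00), N7-C3 is 1.86 Å long (0.42), N7-H7 is 1.02 Å long (0.91), C6-C3 is 1.62 Å long (0.92).

How high does the path go? The climb comes out as a 64.6 kcal/mol barrier in electronic energy above the complex of the two partners at B3LYP-D3(BJ)/def2-SVP in the gas phase. Right beside it stands a 69.8 kcal/mol barrier in electronic energy above the complex of the two partners at ωB97M-V/def2-TZVP//B3LYP-D3(BJ)/def2-SVP in the gas phase.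

Where does the transition state lie? The transition state comes at 68% of the stretch of the path in which the bonds change, and judged by how far the bond changes have come, the transition state is central.

What do N7-C3 and C6-C3 look like there? As computed, 68% into the stretch of the path in which the bonds change, the electronic energy at B3LYP-D3(BJ)/def2-SVP in the gas phase stands at 64.6 kcal/mol above the complex of the two partners; H7-C6 is 1.54 Å long (bond order 0.26), N7-C3 is 1.58 Å long (0.77), N7-H7 is 1.20 Å long (0.53), C6-C3 is 2.16 Å long (0.38).

Which bonds stand how far along at that point? C6-C3 and N7-C3 are about equally far along at the transition state, and N7-C3 is further along than H7-C6 at the transition state.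

Do the bonds change together or one after the other? Along the path the bonds change in one stage, and along the path H7-C6 lags behind N7-C3. For the two new bonds, the calculation gives the places: N7-C3 reaches half of its change at 50% of the stretch of the path in which the bonds change, and H7-C6 reaches half of its change at 72% of that stretch.

What of the hydrogen H7, which N7 gives up and C6 takes on? Along the path N7-H7 and H7-C6 change together.

Stay with H7, and add C3 to the atoms you watch. On the computed path, 98% into the stretch of the path in which the bonds change, the electronic energy at B3LYP-D3(BJ)/def2-SVP in the gas phase stands at 7.7 kcal/mol above the complex of the two partners; H7-C6 is 1.07 Å long (bond order 0.89), N7-C3 is 1.40 Å long (1.11), N7-H7 is 1.83 Å long (0.03), C6-C3 is 2.53 Å long (0.01).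

At 98% of that stretch the path is not yet at its end: the energy there lies 24.8 kcal/mol above the minimum at the product end of the path. The calculation gives a reaction energy in electronic energy between the minima at the two ends of the path at B3LYP-D3(BJ)/def2-SVP in the gas phase that comes to -17.1 kcal/mol.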